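Let us start with what the forecaster could see and what not. On the board it had the two drawn molecules, the product, the list of bonds that change, the level and the medium. It had no length, no energy and no bond order from any calculation. To fix the names, partner A is `C=C[C:9](=[N+:7]=[N-:6])C(=O)OC`, which bears N6, N7 and C9, and partner B is `[CH2:3]=[C:5](C#N)C#N`, which bears C3 and C5. The whole step is `C=C[C:9](C(=O)OC)=[N+:7]=[N-:6].N#C[C:5](C#N)=[CH2:3]>>C=C[C@@:9]1(C(=O)OC)[N:7]=[N:6][C:5](C#N)(C#N)[CH2:3]1`. From the drawing alone we read that C9 carries a vinyl group and a methyl ester group, that C5 carries two cyano groups, and that C3 is a plain methylene end. C9-C3 forms and N6-C5 forms, so a ring closes, and the ring of the product as drawn has five members with two nitrogen atoms side by side.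

Now the reasoning. The forecaster reasoned that C9 is the nucleophilic end of the three-atom unit, and it reasoned that the ester and vinyl groups take away some of that push. The forecaster argued that the two cyano groups should make C3 the place where a nucleophile adds, and that the negative charge should then rest on C5. It therefore expected the carbon-carbon contact to be fairly short at the saddle point, while the nitrogen-carbon contact should still be long. With a good match between the two molecules the barrier was expected to be low. The forecaster judged that ring formation should release a good deal of energy and that bonding should be only partly developed, so the transition state should come early.

We turn to the optimised saddle point, where the reacting atoms form a ring of five atoms and the ester carbonyl group lies s-trans to the reacting C9-N7 double bond. Its carbon-carbon contact comes out as C9-C3 measuring 2.01 Å at the transition state. On that distance, the forecast of 2.20 Å for C9-C3 came out 0.19 Å too long. Across the ring we find N6-C5 measuring 2.40 Å. The forecast of 2.90 Å for N6-C5 came out 0.50 Å too long. The motion over the top has a single imaginary frequency of 499i cm-1, and within it C9-C3 makes up 81% of the stretching of the two forming bonds in the imaginary mode.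

Next we ask how far the bonding has come, and for that we need a convention: by bond order is meant the Wiberg bond order in the IAO basis, by charge the IAO charge, at B3LYP-D3(BJ)/def2-SVP. With it in hand, C9-C3 has covered 52% of the way to its product bond order at the transition state, and N6-C5 has covered 26% of the way to its product bond order. For the pair as a whole, the two forming bonds have made 39% of their change in bond order on average. As to where the saddle point lies on the path, the blind forecast that the transition state would be early holds: the transition state is early.

Electrons move between the two molecules as well: partner A has given up 0.26 e of charge at the transition state. The frontier orbitals give us a gap of 3.1 eV from the HOMO of partner A to the LUMO of partner B at B3LYP-D3(BJ)/def2-SVP.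

That leaves the energies, and here we state once how we count: what follows is electronic energy at ωB97M-V/def2-TZVP on geometries from B3LYP-D3(BJ)/def2-SVP in the gas phase wherever nothing else is named, with each barrier counted from the separated molecules. The far side of the step lies at a reaction energy of -18.7 kcal/mol in electronic energy between the separate, relaxed molecules of the two sides at ωB97M-V/def2-TZVP//B3LYP-D3(BJ)/def2-SVP in the gas phase. Splitting the climb into its parts at the level of the geometry, the 23.2 kcal/mol of electronic energy to distort partner A, the 11.3 kcal/mol of electronic energy to distort partner B and the electronic interaction energy of -26.4 kcal/mol between them add up to the barrier of 8.1 kcal/mol in electronic energy above the separated molecules at B3LYP-D3(BJ)/def2-SVP in the gas phase. With the hybrid functional in the triple-zeta basis we get a barrier in electronic energy above the separated molecules at PBE0-D3(BJ)/def2-TZVP//B3LYP-D3(BJ)/def2-SVP in the gas phase that comes to 9.6 kcal/mol. Finally the calculation gives a barrier in electronic energy above the separated molecules at ωB97M-V/def2-TZVP//B3LYP-D3(BJ)/def2-SVP in the gas phase that comes to 11.7 kcal/mol. For the height of the climb, the blind forecast of 8.0 kcal/mol for the barrier in electronic energy above the separated molecules at ωB97M-V/def2-TZVP//B3LYP-D3(BJ)/def2-SVP in the gas phase came out 3.7 kcal/mol too low.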